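`CC[C:4]#[N+:5][N-:2]C.C[C:7]#[CH:6]`

Two bonds to make, C4-C7 and N2-C6, and none to break outright: read them off `CC[C:4]#[N+:5][N-:2]C.C[C:7]#[CH:6]>>CC[c:4]1[n:5][n:2](C)[cH:6][c:7]1C`. The step drawn here, read from left to right, is a 1,3-dipolar cycloaddition of a nitrile imine to an alkyne. What do you have on the left? Two molecules. One is the nitrile imine: C4 carries an ethyl group and a triple bond to N5, N5 is bonded to N2, and N2 carries a methyl group. N5 bears the formal plus charge, N2 the formal minus charge. The other is propyne, with its triple bond between C6, which carries a hydrogen, and C7, which carries a methyl group. And on the right? One neutral molecule, a pyrazole, whose five-membered ring runs through C4, N5, N2, C6 and C7. What becomes of the triple bonds? C4-N5 and C7-C6, triple on the left, are ring bonds on the right. In the ring, you find the ethyl group on C4 next to the methyl group on C7, and the hydrogen on C6 next to the methyl group on N2. Both levels are run on one set of geometries, from B3LYP-D3(BJ)/def2-SVP; each reaction energy is taken between the separate, relaxed molecules of the two sides; electronic energies in the gas phase are used throughout. The reaction energy of this step is -103.0 kcal/mol at B3LYP/def2-SVP, -109.2 kcal/mol at B3LYP-D3(BJ)/def2-SVP: a shift of -6.2 kcal/mol. Among the 384 steps counted for this class, the shift has a median of -7.7 kcal/mol, eight of ten from -9.7 kcal/mol to -5.3 kcal/mol; this step, one of those counted, lies inside that span. For a further step of this class, the class's rule gives that step's reaction energy at B3LYP-D3(BJ)/def2-SVP as the one at B3LYP/def2-SVP less 7.7 kcal/mol, give or take 2.4 kcal/mol (how far that span reaches from its median); the margin is on the shift between the two levels alone, not on how accurate either level is. On this step: -103.0 kcal/mol less 7.7 kcal/mol gives -110.7 kcal/mol; the calculation at B3LYP-D3(BJ)/def2-SVP has -109.2 kcal/mol, a gap of 1.5 kcal/mol, inside the margin.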